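`CO[C@@H:1]1[C:9](=O)[CH:7]=[C:3]1OC(F)(F)F>>CO/[CH:1]=[C:3](/OC(F)(F)F)[CH:7]=[C:9]=O`

`CO[C@@H:1]1[C:9](=O)[CH:7]=[C:3]1O[Si](C)(C)C>>CO/[CH:1]=[C:3](/O[Si](C)(C)C)[CH:7]=[C:9]=O`

Each of the two reactions drawn here, read from left to right, is an electrocyclic ring opening of a cyclobutenone to a vinylketene.

One group separates the two structures: the oxygen substituent on C3 is a trifluoromethoxy group in the trifluoromethoxy member and a trimethylsiloxy group in the trimethylsiloxy member. Each reactant has a four-membered carbon ring made up of C1, C9, C7 and C3. C9 is the ketone carbon, C7 and C3 are joined by the ring double bond, and C1 is a stereocentre that carries a methoxy group and a hydrogen. In both reactions one bond breaks, the ring bond C9-C1, and no new bond forms between separate atoms. C7-C3 drops to a single bond. C3-C1 rises to a double bond, and so does C9-C7. The varied group stands on C3, which is not an end of the breaking bond but is directly bonded to one end of it, C1. C3 is also an atom of two bonds that change in the drawing, and it keeps its substituent throughout. Each product is an open chain: C9 is the ketene carbon and still bears its oxygen, and C1 is the alkene end with the methoxy group.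

The two barriers have the same kind of zero: the reactant at its lowest located minimum; the kind of energy and the level stay the same throughout: electronic energy, at B3LYP-D3(BJ)/def2-SVP; two barriers that lie 1.0 kcal/mol or less apart count as too close to call; both media use one set of geometries, optimised in the gas phase. The barriers in the gas phase are 29.6 kcal/mol for the trifluoromethoxy member and 35.2 kcal/mol for the trimethylsiloxy member: the two lie 5.6 kcal/mol apart, and the trifluoromethoxy member has the lower barrier. The trifluoromethoxy member comes to a barrier of 31.2 kcal/mol in a conductor-like polarizable continuum model of acetonitrile, the trimethylsiloxy member to one of 35.4 kcal/mol, a gap of 4.2 kcal/mol with the trifluoromethoxy member as the lower. Set against the gas phase, the conductor-like model of acetonitrile moves the trifluoromethoxy member's barrier by +1.6 kcal/mol and the trimethylsiloxy member's by +0.2 kcal/mol; the gap, the trimethylsiloxy member's barrier less the trifluoromethoxy member's, goes from +5.6 kcal/mol to +4.2 kcal/mol: a move of 1.4 kcal/mol. Among 350 counted pairs that 307 reactions of the class form, the median size of a barrier's move is 1.4 kcal/mol, that of a gap's move 0.4 kcal/mol; 0.7 kcal/mol or less is the move of eight gaps in ten; the order that is called in the gas phase, in 237 pairs, stands in the conductor-like model of acetonitrile in 213, is turned round in none and is too close to call in 24; this pair is one of those counted. Should a further pair of this class come up, the gap in the gas phase stands for the gap in the conductor-like model of acetonitrile, give or take 0.7 kcal/mol in eight cases of ten; a barrier by itself moves by 1.4 kcal/mol in the median, at least twice as far as a gap (0.4 kcal/mol); these numbers are on the change of medium alone, not on how true the continuum model is. This pair's own move of the gap, 1.4 kcal/mol, lies beyond the 0.7 kcal/mol that covers eight cases of ten; and the order stands: the lower barrier is the trifluoromethoxy member's in the gas phase and in the conductor-like model of acetonitrile.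

How often such an estimate holds was counted on some computed cases of the class; for further cases it may hold less often.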